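In the azide `N#CC[N:8]=[N+:2]=[N-:7]` the nitrogen N8 carries a cyanomethyl group, N2 is the central nitrogen with the formal positive charge, and N7 is the free terminal nitrogen with the formal negative charge. In the alkene `[CH2:9]=[CH:5]C(N)=O` the carbon C5 bears a primary amide group, while C9 is an unsubstituted methylene end. The product `N#CC[N:8]1[N:2]=[N:7][CH2:9][C@H:5]1C(N)=O` shows what must happen: N8-C5 forms and N7-C9 forms, and C5-C9 and N8-N2 each drop to a single bond. The amide group ends up on the ring carbon next to the substituted nitrogen. At the saddle point the reacting atoms form a ring of five atoms, and the amide carbonyl group is s-trans to the reacting C5-C9 double bond.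

The forecaster reasoned that the cyanomethyl group should pull electrons from the azide and slow a reaction fed mainly by the azide's filled orbital. It reasoned that the amide would help the alkene as an acceptor, though less than an ester or ketone would. Azide additions of this kind were expected to be among the slow dipolar cycloadditions. For the reaction energy, the forecaster argued that two new single bonds would replace two pi bonds. It thought that the lost stabilisation of the azide and the lost conjugation of the alkene would limit the energy released.

The convention for the energies comes next: barriers are counted from the separated molecules; unless something else is named they are given in electronic energy, in the gas phase, at ωB97M-V/def2-TZVP//B3LYP-D3(BJ)/def2-SVP. For this saddle point the calculation finds a barrier in electronic energy above the separated molecules at ωB97M-V/def2-TZVP//B3LYP-D3(BJ)/def2-SVP in the gas phase that comes to 15.3 kcal/mol. On the height of the barrier, the blind forecast of 20.0 kcal/mol for the barrier in electronic energy above the separated molecules at ωB97M-V/def2-TZVP//B3LYP-D3(BJ)/def2-SVP in the gas phase came out 4.7 kcal/mol too high. The blind forecast of -25.0 kcal/mol for the reaction energy in electronic energy between the separate, relaxed molecules of the two sides at ωB97M-V/def2-TZVP//B3LYP-D3(BJ)/def2-SVP in the gas phase came out 8.7 kcal/mol too high.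

The same saddle point can be quoted in other kinds of energy. Zero-point energy is the vibrational energy that a molecule keeps even in its lowest vibrational state. With it included, the step has a barrier in electronic energy with zero-point energy above the separated molecules at ωB97M-V/def2-TZVP//B3LYP-D3(BJ)/def2-SVP in the gas phase that comes to 16.8 kcal/mol. Thermal terms lead to a barrier in enthalpy above the separated molecules at ωB97M-V/def2-TZVP//B3LYP-D3(BJ)/def2-SVP in the gas phase that comes to 16.0 kcal/mol. The next kind is a barrier in free energy (harmonic, 1 atm) above the separated molecules at ωB97M-V/def2-TZVP//B3LYP-D3(BJ)/def2-SVP in the gas phase that comes to 30.1 kcal/mol. A different handling of the soft vibrations yields a barrier in free energy (low modes after Grimme, 1 atm) above the separated molecules at ωB97M-V/def2-TZVP//B3LYP-D3(BJ)/def2-SVP in the gas phase that comes to 30.6 kcal/mol. With the other standard state, the result is a barrier in free energy (low modes after Grimme, 1 M) above the separated molecules at ωB97M-V/def2-TZVP//B3LYP-D3(BJ)/def2-SVP in the gas phase that comes to 28.7 kcal/mol.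

The level of theory is the next variable: keeping the structures of the saddle point and of the minima on both sides as B3LYP-D3(BJ)/def2-SVP gave them, the barrier in electronic energy above the separated molecules in the gas phase is 8.6 kcal/mol at B3LYP-D3(BJ)/def2-SVP, 7.2 kcal/mol at B3LYP-D3(BJ)/6-31G(d), 13.0 kcal/mol at B3LYP-D3(BJ)/def2-TZVP, 8.6 kcal/mol at PBE0-D3(BJ)/def2-SVP and 15.3 kcal/mol at ωB97M-V/def2-TZVP. As for the basis set, going from B3LYP-D3(BJ)/def2-SVP to B3LYP-D3(BJ)/def2-TZVP//B3LYP-D3(BJ)/def2-SVP, in electronic energy in the gas phase, raises the barrier, counted from the separated molecules, by 4.4 kcal/mol. The medium is the final variable. For acetonitrile, going from the gas phase to the SMD (solvation model based on density) continuum model of acetonitrile at B3LYP-D3(BJ)/def2-SVP, in electronic energy, raises the barrier, counted from the separated molecules, by 2.4 kcal/mol. For toluene, going from the gas phase to the SMD (solvation model based on density) continuum model of toluene at B3LYP-D3(BJ)/def2-SVP, in electronic energy, moves the barrier, counted from the separated molecules, by 0.5 kcal/mol, which counts as about the same.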